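Start with what is drawn, the phenyl member: `c1ccc(-[c:7]2[cH:6][cH:2][c:10]([O:12][CH2:4][CH:3]=[CH2:1])[cH:13][cH:5]2)cc1>>c1ccc([C:7]2=[CH:6][C@@H:2]([CH2:1][CH:3]=[CH2:4])[C:10](=[O:12])[CH:13]=[CH:5]2)cc1`. Oxygen O12 sits on ring carbon C10 and carries the allyl chain C4, C3, C1. The new bond C2-C1 forms at C2, the ring carbon next to C10, and O12-C4 breaks. The second member is `[CH2:1]=[CH:3][CH2:4][O:12][c:10]1[cH:2][cH:6][c:7](N(C)C(C)=O)[cH:5][cH:13]1`. It has the same allyl ether, and the one change is the group on C7, phenyl in one member and acetyl(methyl)amino in the other. C7 stands across the ring from C10. No bond to C7 forms or breaks, and the same goes for its ring neighbours C5 and C6. C7 is joined to C6 and C6 to C2, so the change sits two bonds away from the carbon that takes up the allyl end.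

From the structures the forecaster expected a remote electronic effect. The forecaster reasoned that a nitrogen group on C7 would push electron density toward C2 and make the ring more willing to react, but was mistaken about C2, which is meta to C7: such a group pushes density to the ortho and para carbons C5, C6 and C10. The forecaster thought the acyl on nitrogen would weaken that push but leave a net donor. The forecaster judged phenyl to be almost neutral electronically. The forecaster concluded that the acetyl(methyl)amino member should have the lower barrier. It also guessed a figure for the gap between the two barriers.

Unless something else is named, an energy here is an electronic energy at ωB97M-V/def2-TZVP on geometries from B3LYP-D3(BJ)/def2-SVP in the gas phase and a barrier is counted from the reactant at its lowest located minimum. The blind forecast that the acetyl(methyl)amino member would have the lower barrier does not hold: the barrier in electronic energy above the reactant at its lowest located minimum at ωB97M-V/def2-TZVP//B3LYP-D3(BJ)/def2-SVP in the gas phase for the phenyl member, 40.5 kcal/mol, is lower than that for the acetyl(methyl)amino member, 41.7 kcal/mol. On the size of the gap, the blind forecast of 1.0 kcal/mol for the gap by which the acetyl(methyl)amino member would lie below the other, both barriers taken in electronic energy above the reactant at its lowest located minimum at ωB97M-V/def2-TZVP//B3LYP-D3(BJ)/def2-SVP in the gas phase, came out 2.2 kcal/mol too large. Put as one step from member to member, the barrier in electronic energy above the reactant at its lowest located minimum at ωB97M-V/def2-TZVP//B3LYP-D3(BJ)/def2-SVP in the gas phase of the acetyl(methyl)amino member lies 1.2 kcal/mol above that of the phenyl member.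

Now the saddle point of each member, and the two bonds that the drawing says must change. The bond orders are of Wiberg's kind, in the IAO basis, at B3LYP-D3(BJ)/def2-SVP. At the transition state of the phenyl member, C2-C1 is less advanced than O12-C4. Now the acetyl(methyl)amino member: O12-C4 is further along than C2-C1 at the transition state of the acetyl(methyl)amino member. Next come the distances and the evenness of the change: the two members are about the same in the C2-C1 distance, the O12-C4 distance, the mean share of their change in bond order that the two forming and breaking bonds have made and the synchronicity, all at the transition state. As for the place of the saddle point on the path, the transition state is central in both members.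

The step ends at `[CH2:4]=[CH:3][CH2:1][C@@H:2]1[CH:6]=[C:7](c2ccccc2)[CH:5]=[CH:13][C:10]1=[O:12]` and `[CH2:4]=[CH:3][CH2:1][C@@H:2]1[CH:6]=[C:7](N(C)C(C)=O)[CH:5]=[CH:13][C:10]1=[O:12]`, where C10-O12 and C3-C4 rise to double bonds, C1-C3 drops to a single bond and the ring is a dienone. For these two products, the reaction energy in electronic energy between the reactant and the product, each at its lowest located minimum at ωB97M-V/def2-TZVP//B3LYP-D3(BJ)/def2-SVP in the gas phase for the phenyl member, 9.4 kcal/mol, and that for the acetyl(methyl)amino member, 10.3 kcal/mol, are about the same. A second reading of the two barriers closes the comparison: the barrier in electronic energy above the reactant at its lowest located minimum at B3LYP-D3(BJ)/def2-SVP in the gas phase for the acetyl(methyl)amino member, 35.9 kcal/mol, is higher than that for the phenyl member, 34.5 kcal/mol.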